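`C/[N:3]=[N+:4](\C)[N-:5]C.c1csc([C:7]#[CH:1])c1>>C[N:3]1[N:4](C)[N:5](C)[C:7](c2cccs2)=[CH:1]1`

`C/[N:3]=[N+:4](\C)[N-:5]C.FC(F)(F)[C:7]#[CH:1]>>C[N:3]1[N:4](C)[N:5](C)[C:7](C(F)(F)F)=[CH:1]1`

The two reactions drawn here belong to one class: read from left to right, each is a 1,3-dipolar cycloaddition of an azimine to an alkyne.

The single change between the two structures is the group on C7: the 2-thienyl member carries a thiophene ring there, joined through the ring carbon next to sulfur, and the trifluoromethyl member carries a carbon bearing three fluorine atoms. In both members the alkyne is terminal: C1 bears a hydrogen and is triply bonded to C7. The partner is the same azimine in both, a chain of three nitrogens, N3, N4 and N5, each bearing one methyl group, with a formal positive charge on N4 and a formal negative charge on N5. N3 is double-bonded to N4, and N4 is singly bonded to N5. Two new bonds form in each member, N3-C1 and N5-C7, and no bond breaks outright. N3-N4 drops to a single bond, and C1-C7 drops to a double bond. The changed group stands directly on a reacting atom, C7, which takes the new bond to N5. Each product is a neutral five-membered ring of N3, N4, N5, C7 and C1, with a methyl group on each nitrogen, a hydrogen on C1, and the 2-thienyl or trifluoromethyl group on C7.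

Both kinds of energy rest on the geometries computed at B3LYP-D3(BJ)/def2-SVP, and the harmonic frequencies are computed there too; the level B3LYP-D3(BJ)/def2-SVP and the gas phase apply to every barrier here; at 1.0 kcal/mol or less a gap counts as too close to call; both members' barriers are counted from the separated molecules; a zero-point-corrected energy holds the electronic energy and the zero-point energy of the harmonic vibrations. The 2-thienyl member's barrier stands at 18.6 kcal/mol and the trifluoromethyl member's at 14.3 kcal/mol in electronic energy, a gap of 4.3 kcal/mol with the trifluoromethyl member as the lower. The barriers in the zero-point-corrected energy are 19.0 kcal/mol for the 2-thienyl member and 15.0 kcal/mol for the trifluoromethyl member; the gap is 4.0 kcal/mol, and the lower barrier is the trifluoromethyl member's. Between electronic energy and the zero-point-corrected energy the two barriers move by +0.4 kcal/mol (the 2-thienyl member) and +0.7 kcal/mol (the trifluoromethyl member): the gap (the trifluoromethyl member's barrier less the 2-thienyl member's) goes from -4.3 kcal/mol to -4.0 kcal/mol and so moves by 0.3 kcal/mol. For the 532 pairs counted in this class, which 359 reactions make up, by size, the median move is 0.9 kcal/mol for a barrier and 0.2 kcal/mol for a gap, and eight gaps of ten move by 0.3 kcal/mol or less; counted over the 355 pairs whose gap is called in electronic energy: the same order in the zero-point-corrected energy in 342, the other order in none, too close to call in 13; this pair is among those counted. With a further pair of the class in view, take the gap in electronic energy as the estimate of the gap in the zero-point-corrected energy, usually to within 0.3 kcal/mol; a barrier by itself moves by 0.9 kcal/mol in the median, at least twice as far as a gap (0.2 kcal/mol); these numbers are on the change of the kind of energy alone, not on how true the harmonic treatment is. Here the gap moves by 0.3 kcal/mol, which is within the allowance of 0.3 kcal/mol; the order of the two holds, with the trifluoromethyl member the lower in electronic energy as in the zero-point-corrected energy.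

How often such an estimate holds was counted on some computed cases of the class; for further cases it may hold less often.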